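How high is the barrier of the step `COC[C@]1(C(=O)OC)C[C@:8]2(C)[N:2]=[N:9][C@H:6]1[N:4]=[N:7]2>>COC[C@]1(C(=O)OC)C[C:8](C)=[N:2][N:9]=[CH:6]1.[N:4]#[N:7]`, and which of several possible numbers does that word stand for?

C8 carries a methyl group and a ring methylene. C6 carries a hydrogen and is bonded to the quaternary carbon, which holds the ester group and the methoxymethyl group. These two carbons are the bridgeheads, and each holds one nitrogen of each azo bridge: C8 holds N2 and N7, while C6 holds N9 and N4. The third bridge runs from C8 through the methylene to the quaternary carbon and on to C6. As drawn, from left to right, this step is a retro-Diels-Alder loss of dinitrogen from the bicyclic adduct of an azine and an alkene. Two bonds break, C8-N7 and N4-C6, and the N4-N7 unit departs as dinitrogen. C8-N2 and C6-N9 rise to double bonds, and N9-N2 drops to a single bond. What stays behind is a six-membered ring.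

From these structures the forecaster reasoned that the dinitrogen triple bond and a conjugated azine in a flexible ring would drive the reaction. The forecaster assumed that the ester and ether groups would act mainly as spectators. The forecaster thought that the second unsaturated bridge would lower the barrier by supplying the conjugation that the forming azine would need.

Now for the height of the saddle point, in numbers. Unless something else is named, an energy here is an electronic energy at ωB97M-V/def2-TZVP on geometries from B3LYP-D3(BJ)/def2-SVP in the gas phase, and a barrier is counted from the reactant at its lowest located minimum. The calculation finds a barrier of 13.5 kcal/mol in electronic energy above the reactant at its lowest located minimum at ωB97M-V/def2-TZVP//B3LYP-D3(BJ)/def2-SVP in the gas phase. On this climb, the blind forecast of 32.0 kcal/mol for the barrier in electronic energy above the reactant at its lowest located minimum at ωB97M-V/def2-TZVP//B3LYP-D3(BJ)/def2-SVP in the gas phase lies 18.5 kcal/mol over the calculated value.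

That figure contains the bare electronic energy alone. Zero-point energy is the vibrational energy that a molecule keeps even at absolute zero. With that term included, the saddle point stands at a barrier of 11.9 kcal/mol in electronic energy with zero-point energy above the reactant at its lowest located minimum at ωB97M-V/def2-TZVP//B3LYP-D3(BJ)/def2-SVP in the gas phase. Enthalpy comes next, with a barrier of 12.1 kcal/mol in enthalpy above the reactant at its lowest located minimum at ωB97M-V/def2-TZVP//B3LYP-D3(BJ)/def2-SVP in the gas phase. Free energy then stands at a barrier of 11.8 kcal/mol in free energy (harmonic, 1 atm) above the reactant at its lowest located minimum at ωB97M-V/def2-TZVP//B3LYP-D3(BJ)/def2-SVP in the gas phase. Going from electronic energy to free energy (harmonic, 1 atm) at B3LYP-D3(BJ)/def2-SVP in the gas phase lowers the barrier, counted from the reactant at its lowest located minimum, by 1.7 kcal/mol. The treatment of low modes is the next thing to vary, and it yields a barrier of 11.8 kcal/mol in free energy (low modes after Grimme, 1 atm) above the reactant at its lowest located minimum at ωB97M-V/def2-TZVP//B3LYP-D3(BJ)/def2-SVP in the gas phase. The standard state closes the series, where the harmonic treatment gives a barrier of 11.8 kcal/mol in free energy (harmonic, 1 M) above the reactant at its lowest located minimum at ωB97M-V/def2-TZVP//B3LYP-D3(BJ)/def2-SVP in the gas phase. The low modes after Grimme give a barrier of 11.8 kcal/mol in free energy (low modes after Grimme, 1 M) above the reactant at its lowest located minimum at ωB97M-V/def2-TZVP//B3LYP-D3(BJ)/def2-SVP in the gas phase.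

The last question is where the step leads. The step reaches a -38.8 kcal/mol reaction energy in electronic energy between the minima at the two ends of the path at ωB97M-V/def2-TZVP//B3LYP-D3(BJ)/def2-SVP in the gas phase. The step also shows a -36.3 kcal/mol reaction energy in electronic energy between the minima at the two ends of the path at B3LYP-D3(BJ)/def2-SVP in the gas phase. The calculation has a -36.4 kcal/mol reaction energy in electronic energy between the separate, relaxed molecules of the two sides at ωB97M-V/def2-TZVP//B3LYP-D3(BJ)/def2-SVP in the gas phase. The blind forecast of -48.0 kcal/mol for the reaction energy in electronic energy between the separate, relaxed molecules of the two sides at ωB97M-V/def2-TZVP//B3LYP-D3(BJ)/def2-SVP in the gas phase lies 11.6 kcal/mol under the calculated value.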